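`COC(=O)c1ccc([C:3]2=[CH:1][O:9][C:5]2(C)C)cc1>>COC(=O)c1ccc([C:3]([CH:1]=[O:9])=[C:5](C)C)cc1`

`C[C:5]1(C)[O:9][CH:1]=[C:3]1Cl>>C[C:5](C)=[C:3](Cl)[CH:1]=[O:9]`

One class holds both reactions shown: taken from left to right as drawn, either one is a four-electron ring opening of a 2H-oxete.

The single change between the two structures is the group on C3: the 4-(methoxycarbonyl)phenyl member carries that aryl group there, and the chloro member carries a chlorine atom. On the left-hand side, both members are a four-membered ring of three carbons and one oxygen. Going round the ring as drawn: C1 is double-bonded to C3, C3 is singly bonded to C5, C5 to O9, and O9 back to C1. On the right-hand side of each reaction the ring is gone, and an open chain stands in its place, with an aldehyde end at C1. O9-C5 breaks. O9-C1 rises to a double bond. C3-C5 rises to a double bond. C1-C3 drops to a single bond. No pair of atoms is bonded on the right that is unbonded on the left.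

On both sides the changed group stands directly on C3, an atom whose bonds change. On the left, C3 is an end of the ring double bond; on the right, it is an end of the new chain double bond and carries the aldehyde carbon C1. In the chloro member the chlorine atom itself is bonded to C3. In the 4-(methoxycarbonyl)phenyl member a benzene ring carbon is bonded to C3, and the ester group stands at the position opposite it on that benzene ring, off the reacting atoms.

At neither level is a structure relaxed again: reactants and products stand as optimised at B3LYP-D3(BJ)/def2-SVP; lower means more negative or less positive, and a lower member is named only where the two differ by more than 1.0 kcal/mol; the reaction energies compared are electronic ones, for the gas phase; a reaction energy is, for both members, the difference between the reactant and the product, each at its lowest located minimum, left-hand side subtracted from right-hand side.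

The reaction energies at B3LYP/def2-SVP are -17.1 kcal/mol (the 4-(methoxycarbonyl)phenyl member) and -26.7 kcal/mol (the chloro member): the chloro member is lower in reaction energy by 9.6 kcal/mol.

Taken at B3LYP-D3(BJ)/def2-SVP, the reaction energy is -18.2 kcal/mol in the 4-(methoxycarbonyl)phenyl member's case and -27.1 kcal/mol in the chloro member's; the difference comes to 8.9 kcal/mol, and the lower value belongs to the chloro member.

The difference, the chloro member's reaction energy less the 4-(methoxycarbonyl)phenyl member's, is itself a reaction energy: that of a formal exchange, the chloro member's reaction run forwards and the 4-(methoxycarbonyl)phenyl member's run backwards.

On going from B3LYP/def2-SVP to B3LYP-D3(BJ)/def2-SVP the reaction energy of the 4-(methoxycarbonyl)phenyl member shifts by -1.1 kcal/mol, the one of the chloro member by -0.4 kcal/mol; the difference was -9.6 kcal/mol and becomes -8.9 kcal/mol: a change of 0.7 kcal/mol.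

The count for this class covers 368 pairs built from 264 reactions: the median sizes are 0.6 kcal/mol for the shift of a reaction energy and 0.3 kcal/mol for the change of a difference; in eight pairs out of ten the change stays at 0.6 kcal/mol or less; ranking is possible at B3LYP/def2-SVP for 310 pairs: at B3LYP-D3(BJ)/def2-SVP the ranking comes out the same in 297, opposite in none, too close to call in 13; that count includes this pair.

If a further pair from the class is to be judged, no correction is applied: the difference at B3LYP/def2-SVP is taken over at B3LYP-D3(BJ)/def2-SVP, and eight times out of ten that misses by 0.6 kcal/mol or less; in 297 of the 310 ranked pairs the lower member stays the same; single reaction energies are shifted at least twice as much, 0.6 kcal/mol against 0.3 kcal/mol in the median; the 0.6 kcal/mol reflects how the differences scatter, not how accurate either level is.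

The rule, applied to this pair, misses by 0.7 kcal/mol, outside the 0.6 kcal/mol allowed; at B3LYP/def2-SVP as at B3LYP-D3(BJ)/def2-SVP, the lower reaction energy belongs to the chloro member.

How often such an estimate holds was counted on some computed cases of the class; for further cases it may hold less often.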